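Look at what is drawn before you think about energies. Here is the cyanomethyl member: `CS[C:6](=[S:3])[O:9][CH2:7][CH2:8]CC#N>>CS[C:6]([SH:3])=[O:9].N#CC[CH:8]=[CH2:7]`. And here is the 4-methylphenyl member: `CS[C:6](=[S:3])[O:9][CH2:7][CH2:8]c1ccc(C)cc1>>CS[C:6]([SH:3])=[O:9].Cc1ccc([CH:8]=[CH2:7])cc1`. In both, C6 carries a sulfur with a methyl group, the thiocarbonyl sulfur S3 and the oxygen O9. O9 links C6 to the methylene carbon C7, and next to C7 stands C8, which carries H8.

What has to happen? H8 moves from C8 to S3, so H8-S3 forms and H8-C8 and C7-O9 break. C8-C7 rises to a double bond, O9-C6 rises to a double bond, and C6-S3 drops to a single bond. The reacting atoms form a ring of six atoms at the transition state.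

What differs between the two? Only the group on C8, an atom that loses its bond to H8 and ends up in the new double bond. In one member, the cyano group stands one carbon removed from C8. In the other, the ring is bonded directly to C8.

What would you expect from the structures alone? The forecaster reasoned that the ring on C8 would delocalize the charge developing there by conjugation. It expected the forming double bond to be partly conjugated with the ring at the transition state. The cyano group should reach C8 only weakly and should offer no conjugation. The forecaster concluded that the 4-methylphenyl member would have the lower barrier, with a gap set mainly by benzylic conjugation in the transition state.

Barriers are counted from the reactant at its lowest located minimum; unless something else is named they are given in electronic energy, in the gas phase, at ωB97M-V/def2-TZVP//B3LYP-D3(BJ)/def2-SVP. On the direction of the effect, the blind forecast that the 4-methylphenyl member would have the lower barrier holds: the barrier in electronic energy above the reactant at its lowest located minimum at ωB97M-V/def2-TZVP//B3LYP-D3(BJ)/def2-SVP in the gas phase for the cyanomethyl member, 46.1 kcal/mol, is higher than that for the 4-methylphenyl member, 44.2 kcal/mol. As for the size of the gap, the blind forecast of 3.5 kcal/mol for the gap by which the 4-methylphenyl member would lie below the other, both barriers taken in electronic energy above the reactant at its lowest located minimum at ωB97M-V/def2-TZVP//B3LYP-D3(BJ)/def2-SVP in the gas phase, came out 1.6 kcal/mol too large, which counts as a hit. Across the pair, the barrier in electronic energy above the reactant at its lowest located minimum at ωB97M-V/def2-TZVP//B3LYP-D3(BJ)/def2-SVP in the gas phase of the 4-methylphenyl member lies 1.9 kcal/mol below that of the cyanomethyl member.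

Now go to the transition states and take the bonds one at a time. The bond orders are of Wiberg's kind, in the IAO basis, at B3LYP-D3(BJ)/def2-SVP. Begin with H8-C8, the bond on the carbon that carries the group: at the transition state of the cyanomethyl member, H8-C8 is less advanced than C7-O9, and at the transition state of the 4-methylphenyl member, H8-C8 is less advanced than C7-O9. Next, ask about H8-S3, at the far end of the moving hydrogen. At the transition state of the cyanomethyl member, H8-S3 is less advanced than C7-O9, and C7-O9 is further along than H8-S3 at the transition state of the 4-methylphenyl member.

Now set the two members side by side: the two members are about the same in the mean share of their change in bond order that the three forming and breaking bonds have made, the share of its change in bond order that H8-S3 has made, the share of its change in bond order that H8-C8 has made, the share of its change in bond order that C7-O9 has made and the synchronicity, all at the transition state. Where on the path does the saddle point sit? The transition state is central in both members.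

And where does the step end? For the separated products, the calculation has a reaction energy for the cyanomethyl member of 12.6 kcal/mol in electronic energy between the separate, relaxed molecules of the two sides at ωB97M-V/def2-TZVP//B3LYP-D3(BJ)/def2-SVP in the gas phase. Beside it stands a reaction energy for the 4-methylphenyl member of 11.6 kcal/mol in electronic energy between the separate, relaxed molecules of the two sides at ωB97M-V/def2-TZVP//B3LYP-D3(BJ)/def2-SVP in the gas phase.

Finally, from the geometry calculation itself, the barrier in electronic energy above the reactant at its lowest located minimum at B3LYP-D3(BJ)/def2-SVP in the gas phase for the 4-methylphenyl member, 38.0 kcal/mol, is lower than that for the cyanomethyl member, 41.0 kcal/mol.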